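`C1CC1[C:3]#[N+:1][CH2-:5].CN(C)[C:4]#[N:7]`

Start with what sits where. C3 carries a cyclopropyl ring and is triple-bonded to N1, and N1 bears the formal plus charge. N1 links on to C5, a methylene end that bears the formal minus charge. So the atom chain that reacts here runs C3, N1, C5, with the cyclopropyl ring on one terminus and two hydrogens on the other. In the partner, C4 carries a dimethylamino group and is triple-bonded to N7, and N7 has no other neighbour.

The reaction as drawn: `C1CC1[C:3]#[N+:1][CH2-:5].CN(C)[C:4]#[N:7]>>CN(C)[C:4]1=[N:7][CH2:5][N:1]=[C:3]1C1CC1`.

As drawn, from left to right, this step is a 1,3-dipolar cycloaddition of a nitrile ylide to a cyano group.

Two bonds form, C3-C4 and C5-N7. C3 bonds to C4 and C5 bonds to N7, so the two molecules are joined at both ends. The drawn product holds a new five-membered ring. Going round it from the methylene: C5, N1, C3, C4, N7, and back to C5. C3-N1 and C4-N7 are each drawn triple on the left and double on the right. The cyclopropyl ring and the dimethylamino group stay as they are in the drawing, now on C3 and C4; the drawn product carries no formal charges.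

Two things are open: where the transition state lies, and how the two new bonds share the path. Before the numbers, conventions. For everything below, unless the sentence names something else, read every energy as electronic energy at B3LYP-D3(BJ)/def2-SVP in the gas phase and every barrier as measured from the complex of the two partners. Also, the charges are IAO charges and the bond orders are of Wiberg's kind, in the IAO basis.

Where on the path does the transition state lie? The transition state is reached at 35% of the stretch of the path in which the bonds change. Look at the gaps C3-C4 and C5-N7 at that point. Once 35% of the stretch of the path in which the bonds change lies behind, the electronic energy at B3LYP-D3(BJ)/def2-SVP in the gas phase has come to 14.6 kcal/mol above the complex of the two partners; C3-C4 measures 2.32 Å (bond order 0.25), C5-N7 measures 2.37 Å (0.21).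

How far have the two forming bonds come there? At the transition state the two forming bonds stand, on average, at 22% of their change in bond order; under 40% counts as early and over 60% as late, so it is early; the per cent of the stretch measures something else, the place on the way.

For the climb itself, the calculation gives a barrier that comes to 14.6 kcal/mol above the complex of the two partners, in electronic energy at B3LYP-D3(BJ)/def2-SVP in the gas phase. Beside it stands a barrier that comes to 13.9 kcal/mol above the complex of the two partners, in electronic energy at ωB97M-V/def2-TZVP//B3LYP-D3(BJ)/def2-SVP in the gas phase.

Do C3-C4 and C5-N7 change together or one after the other? Along the path C3-C4 and C5-N7 change together. Bond by bond, C3-C4 reaches half of its change at 56% of the stretch of the path in which the bonds change, and C5-N7 reaches half of its change at 56% of that stretch. The path runs in one stage.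

Stay with C3, C4, C5 and N7 for one more point of the path. Once 99% of the stretch of the path in which the bonds change lies behind, the electronic energy at B3LYP-D3(BJ)/def2-SVP in the gas phase has come to 45.7 kcal/mol below the complex of the two partners; C3-C4 measures 1.66 Å (bond order 0.93), C5-N7 measures 1.46 Å (1.01). The point at 99% of that stretch is not the path's end: its energy stands 14.2 kcal/mol above the minimum at the product end of the path. The step comes out with a reaction energy that comes to -59.9 kcal/mol between the minima at the two ends of the path, in electronic energy at B3LYP-D3(BJ)/def2-SVP in the gas phase.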